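The forecaster's first thought was of which ends could meet in this drawing. The drawing shows `CC[N:1]=[N+:9]=[N-:2].Clc1cccc([C:4]#[CH:5])c1>>CC[n:1]1[n:9][n:2][cH:5][c:4]1-c1cccc(Cl)c1`. As drawn, from left to right, this step is a 1,3-dipolar cycloaddition of an azide to an alkyne. Partner A is `CC[N:1]=[N+:9]=[N-:2]`, which bears N1, N2 and N9, and partner B is `[CH:5]#[C:4]c1cccc(Cl)c1`, which bears C4 and C5.

What can be read off the structures? In partner A a chain runs from the ethyl group through N1 and N9 to the terminal N2. In partner B a triple bond joins C4, which carries the chlorophenyl ring, to C5, which carries a hydrogen. Two bonds form, N1-C4 and N2-C5, and a ring of five atoms closes.

Which new bond should be the shorter at the transition state? The forecaster mistook N2 for the more nucleophilic end of the azide, which is in fact the substituted nitrogen N1, and reasoned that C5 is the more electrophilic carbon. It expected N2-C5 to be the shorter bond. N1-C4 would be the longer one, with the ethyl-bearing nitrogen meeting the aryl-bearing carbon. The forecaster argued that this bond would also have to pay for disturbing the conjugation of the aryl ring with the triple bond.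

How high should the climb be? The forecaster argued that partner A must bend and that partner B must distort. It judged the orbital match between the two to be only moderate. It expected the meeting of the two substituted atoms to add to the barrier.

Where along the path should the saddle point sit? The forecaster reasoned that a strongly exothermic step should reach its transition state early.

Now the calculation. Unless something else is named, barriers are counted from the complex of the two partners and given in electronic energy, in the gas phase, at ωB97M-V/def2-TZVP//B3LYP-D3(BJ)/def2-SVP. The path has a single stage. Counted from the separated molecules, the climb comes to a 12.5 kcal/mol barrier at B3LYP-D3(BJ)/def2-SVP in the gas phase, in electronic energy, above the separated molecules. The calculation then arrives at a 22.7 kcal/mol barrier at ωB97M-V/def2-TZVP//B3LYP-D3(BJ)/def2-SVP in the gas phase, in electronic energy, above the complex of the two partners. The blind forecast of 26.5 kcal/mol for the barrier in electronic energy above the complex of the two partners at ωB97M-V/def2-TZVP//B3LYP-D3(BJ)/def2-SVP in the gas phase turned out 3.8 kcal/mol too high. Across the whole step stands a reaction energy of -69.9 kcal/mol at ωB97M-V/def2-TZVP//B3LYP-D3(BJ)/def2-SVP in the gas phase, in electronic energy, between the minima at the two ends of the path.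

What does reshaping the two molecules cost at the saddle point? The electronic distortion energy of partner A at B3LYP-D3(BJ)/def2-SVP in the gas phase, 18.8 kcal/mol, is larger than that of partner B, 8.4 kcal/mol. Set against that cost stands an electronic interaction energy of -14.6 kcal/mol between the two distorted partners at the transition state at B3LYP-D3(BJ)/def2-SVP in the gas phase.

How long are the new bonds at that point? The optimised structure has N1-C4 at 2.22 Å at the transition state. The forecast of 2.33 Å for N1-C4 turned out 0.11 Å too long, which counts as a hit. The other new bond comes in with N2-C5 at 2.13 Å. The forecast of 2.13 Å for N2-C5 turned out exactly right, which counts as a hit. The finished ring is reached with N1-C4 at 1.37 Å at the product end of the path and N2-C5 at 1.36 Å.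

How far have the bonds come? By bond order is meant the Wiberg bond order in the IAO basis, by charge the IAO charge, at B3LYP-D3(BJ)/def2-SVP. The saddle point carries a bond order of 0.25 for N1-C4 at the transition state and a bond order of 0.33 for N2-C5, beside a bond order of 2.49 for C4-C5. The two nitrogen-nitrogen bonds of partner A stand at a bond order of 1.47 for N1-N9 and a bond order of 2.11 for N9-N2. N1-C4 has covered 20% of the way to its product bond order, and N2-C5 has covered 24% of the way to its product bond order. On average the two forming bonds stand at 22% of their change in bond order. The same structure has a synchronicity of 0.92 at the transition state.

Has charge moved between the two molecules by then? Partner A has given up 0.03 e of charge at the transition state, and partner B has taken up 0.03 e of charge at the transition state.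

As to where the saddle point sits, the blind forecast that the transition state would be early holds: the saddle point is early.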